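`O=[C:1]1[CH:7]=[CH:9][NH:6]1`

The single change is at C7. In `O=[C:1]1[CH:7]=[CH:9][NH:6]1` this ring carbon bears a hydrogen, in `C[C:7]1=[CH:9][NH:6][C:1]1=O` a methyl group. Everything else in the four-membered ring is as before: C1 carries the carbonyl oxygen and is joined to C7 and to N6, and C9 links C7 to N6.

Where does the varied group sit relative to the reacting atoms? The labelled reaction of the hydrogen member is `O=[C:1]1[CH:7]=[CH:9][NH:6]1>>[H]/[N:6]=[CH:9]/[CH:7]=[C:1]=O`. One bond is lost, N6-C1 breaks, and the ring opens to a chain. C7 is itself one of the reacting atoms, and it is the direct neighbour of C1, one end of the bond that goes. In the drawn structures C1-C7 rises to a double bond, C9-C7 drops to a single bond, and N6-C9 rises to a double bond. The reacting atoms form a ring of four atoms at the saddle point in both members.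

How high is the barrier in each member, and what does the methyl group do to it? For the energies, what follows is electronic energy at ωB97M-V/def2-TZVP on geometries from B3LYP-D3(BJ)/def2-SVP in the gas phase wherever nothing else is named, with each barrier counted from the minimum at the reactant end of the path. In the calculation, going from the hydrogen member to the methyl member raises the barrier in electronic energy above the minimum at the reactant end of the path at ωB97M-V/def2-TZVP//B3LYP-D3(BJ)/def2-SVP in the gas phase by 2.9 kcal/mol, from 9.9 kcal/mol to 12.8 kcal/mol.

How far has the breaking bond come at each saddle point? On the measure used, bond orders are Wiberg bond orders in the IAO basis, at B3LYP-D3(BJ)/def2-SVP. For the one bond that breaks, the share of its change in bond order that N6-C1 has made at the transition state of the hydrogen member, 47%, and that at the transition state of the methyl member, 51%, are about the same.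

Where along the path does each saddle point lie? By the computed position, the transition state is central in both members.

Where does the step end in each case? The products are `[H]/[N:6]=[CH:9]/[CH:7]=[C:1]=O` and `[H]/[N:6]=[CH:9]/[C:7](C)=[C:1]=O`, open chains with the varied group still on C7. As for the two end points, the reaction energy in electronic energy between the minima at the two ends of the path at ωB97M-V/def2-TZVP//B3LYP-D3(BJ)/def2-SVP in the gas phase for the hydrogen member, -10.6 kcal/mol, is lower than that for the methyl member, -6.0 kcal/mol.

What do the barriers look like on the energy surface of the geometries themselves? The optimised path shows a barrier of 7.2 kcal/mol in electronic energy above the minimum at the reactant end of the path at B3LYP-D3(BJ)/def2-SVP in the gas phase for the hydrogen member. Its counterpart has a barrier of 9.6 kcal/mol in electronic energy above the minimum at the reactant end of the path at B3LYP-D3(BJ)/def2-SVP in the gas phase for the methyl member.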